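I start with what is drawn. The azide is `N#CC[N:8]=[N+:3]=[N-:1]`. N8 carries the cyanomethyl group, N3 is the central nitrogen and N1 is the bare terminal nitrogen. The alkene is `CC(C)[C:4]1=[CH:6]CCC1`. C4 carries the isopropyl group and bears no hydrogen. C6 bears one hydrogen. Both alkene carbons sit in a five-membered ring.

Each end of the azide can reach either alkene carbon. I see two ways to join them, and I write both down.

One way is `N#CC[N:8]=[N+:3]=[N-:1].CC(C)[C:4]1=[CH:6]CCC1>>CC(C)[C@:4]12CCC[C@H:6]1[N:1]=[N:3][N:8]2CC#N`. Here N8-C4 forms and N1-C6 forms. The carbon with the isopropyl group meets the nitrogen with the cyanomethyl group. This is the isopropyl-bearing carbon at substituted nitrogen path.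

The other way is `N#CC[N:8]=[N+:3]=[N-:1].CC(C)[C:4]1=[CH:6]CCC1>>CC(C)[C@@:4]12CCC[C@@H:6]1[N:8](CC#N)[N:3]=[N:1]2`. Here N8-C6 forms and N1-C4 forms. The carbon with the isopropyl group meets the bare nitrogen. This is the isopropyl-bearing carbon at terminal nitrogen path.

Some things are common to both. C4-C6 drops to a single bond. N8-N3 drops to a single bond. The cyano group and the isopropyl group take no new bonds. Each product has a new ring of five atoms, N1, N3, N8, C4 and C6, fused to the old ring at C4-C6. C6 keeps its hydrogen in both products.

Which pairing, then? Here I bring in a forecaster who saw the structures and no numbers. The forecaster reasoned that the isopropyl group would polarise the double bond. It thought that C4 would carry positive character best and that C6 would be the nucleophilic end of the alkene. The forecaster mistook N1 for the nucleophilic terminus and N8 for the electrophilic site, though in an azide the substituted nitrogen is the nucleophilic end and the bare terminal nitrogen is the electrophilic one. On that premise, it argued that the cyanomethyl group would sharpen the supposed electrophilic role at N8. The forecaster judged that N1 with C6 and N8 with C4 would be the matched pairing. It thought that the rival pairing would run against the polarisation. The forecaster judged that the bare terminal nitrogen at C4 would offset part of that bias. The forecaster expected that the isopropyl-bearing carbon at substituted nitrogen path would have the lower barrier. It guessed a figure for the gap as well.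

Now the energies. Unless the sentence names something else, read every energy as electronic energy at ωB97M-V/def2-TZVP on geometries from B3LYP-D3(BJ)/def2-SVP in the gas phase and every barrier as measured from the separated molecules. On the two barriers, the blind forecast that the isopropyl-bearing carbon at substituted nitrogen path would have the lower barrier holds: the barrier in electronic energy above the separated molecules at ωB97M-V/def2-TZVP//B3LYP-D3(BJ)/def2-SVP in the gas phase on the isopropyl-bearing carbon at substituted nitrogen path, 15.8 kcal/mol, is lower than that on the isopropyl-bearing carbon at terminal nitrogen path, 17.4 kcal/mol. The blind forecast of 1.5 kcal/mol for the gap by which the isopropyl-bearing carbon at substituted nitrogen path would lie below the other, both barriers taken in electronic energy above the separated molecules at ωB97M-V/def2-TZVP//B3LYP-D3(BJ)/def2-SVP in the gas phase, came out 0.1 kcal/mol too small, which counts as a hit.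

I now walk to each transition state. At both, the reacting atoms form a ring of five atoms. The bond orders are of Wiberg's kind, in the IAO basis, at B3LYP-D3(BJ)/def2-SVP.

I take the isopropyl-bearing carbon at substituted nitrogen path and look at its two forming bonds. N1-C6 at the transition state of the isopropyl-bearing carbon at substituted nitrogen path, 2.11 Å, is shorter than N8-C4, 2.28 Å. N8-C4 has covered 27% of the way to its product bond order at the transition state of the isopropyl-bearing carbon at substituted nitrogen path, and N1-C6 has covered 37% of the way to its product bond order.

I turn to the isopropyl-bearing carbon at terminal nitrogen path and ask the same two things. N8-C6 at the transition state of the isopropyl-bearing carbon at terminal nitrogen path, 2.24 Å, is longer than N1-C4, 2.19 Å. N8-C6 has covered 28% of the way to its product bond order at the transition state of the isopropyl-bearing carbon at terminal nitrogen path, and N1-C4 has covered 33% of the way to its product bond order.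

Where do the two saddle points fall along their paths? The transition state is early in both paths.

Now I set the two paths side by side. The isopropyl-bearing carbon at substituted nitrogen path is favoured over the isopropyl-bearing carbon at terminal nitrogen path, of the paths computed. In numbers, the barrier in electronic energy above the separated molecules at ωB97M-V/def2-TZVP//B3LYP-D3(BJ)/def2-SVP in the gas phase of the isopropyl-bearing carbon at substituted nitrogen path lies 1.6 kcal/mol below that of the isopropyl-bearing carbon at terminal nitrogen path.

The products come next. The reaction energy in electronic energy between the separate, relaxed molecules of the two sides at ωB97M-V/def2-TZVP//B3LYP-D3(BJ)/def2-SVP in the gas phase on the isopropyl-bearing carbon at terminal nitrogen path, -38.8 kcal/mol, is lower than that on the isopropyl-bearing carbon at substituted nitrogen path, -35.9 kcal/mol.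

One last check remains, with the method that built the geometries. The barrier in electronic energy above the separated molecules at B3LYP-D3(BJ)/def2-SVP in the gas phase on the isopropyl-bearing carbon at substituted nitrogen path, 8.9 kcal/mol, is lower than that on the isopropyl-bearing carbon at terminal nitrogen path, 10.4 kcal/mol.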